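What changes in this step, and how do I put a number on it?

Start from the drawing: `c1cc(-c2cc[c:7]([N+:3]#[C-:4])cc2)ccn1>>c1cc(-c2cc[c:7]([C:4]#[N:3])cc2)ccn1`. C7 is a carbon of a benzene ring and bears the isocyano group through N3; the ring position para to C7 bears a pyridine ring, linked through the carbon para to the ring nitrogen. The step drawn here, read from left to right, is a rearrangement of an isocyanide to a nitrile.

The reactant, `[C-:4]#[N+:3][c:7]1ccc(-c2ccncc2)cc1`, is that pair of rings with an isocyano group at its end, and the group carries two formal charges, plus on N3 and minus on the outer atom, C4. The product, `[N:3]#[C:4][c:7]1ccc(-c2ccncc2)cc1`, is the same pair of rings with a cyano group on C7, and no atom in it carries a formal charge. The two molecules are isomers, with the same atoms in the same count. On the product side C7-C4 is a new bond, and C7-N3 is gone. C4, the outer atom of the group on the left, is the atom bound to the ring on the right, and N3, bound to the ring on the left, is the outer atom on the right.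

In this class one molecule becomes another; for both reaction energies the reactant side's energy is taken off the product side's: a difference between the reactant and the product, each at its lowest located minimum; the geometries, the harmonic frequencies and the energies all come from one level, B3LYP-D3(BJ)/def2-SVP in the gas phase; free energies are for ideal gases at 298.15 K, each species at 1 atm. This step's reaction energy: -19.2 kcal/mol in electronic energy, -18.8 kcal/mol in free energy; the correction is +0.4 kcal/mol. +0.1 kcal/mol is the entropy term by itself: with the count of molecules unchanged, translation carries over and rotation nearly so; the remaining +0.3 kcal/mol of the correction comes from zero-point energy and thermal enthalpy. Whatever the class, over 14,077 computed steps in which one molecule becomes another, the largest with 26 non-hydrogen atoms, the median correction is 0.0 kcal/mol, four in five from -1.7 kcal/mol to +2.8 kcal/mol; a step of an unknown class can go by its electronic reaction energy alone, give or take 2.8 kcal/mol. Set apart as this class, 192 counted steps show a median correction of +0.4 kcal/mol, with +0.1 kcal/mol to +0.5 kcal/mol for four in five; this step's own correction lies inside that range. For a further step of the class: add 0.4 kcal/mol to its electronic reaction energy to obtain the one in free energy; margin 0.3 kcal/mol (how far that range reaches from its median); what the margin covers is the correction's spread, not the error of a reaction energy. On this step the coarser rule adds nothing: -19.2 kcal/mol against -18.8 kcal/mol computed, 0.4 kcal/mol apart, inside the coarser rule's margin of 2.8 kcal/mol. With the class's median, -19.2 kcal/mol plus 0.4 kcal/mol, the estimate for this step, -18.8 kcal/mol, meets the computed value to the tenth; here the class's rule comes nearer.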